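`[CH2:3]=[O+:8][O-:4].CC(C)(C)OC(=O)[CH:2]=[CH2:5]>>CC(C)(C)OC(=O)[C@H:2]1[O:4][O:8][CH2:3][CH2:5]1`

`[CH2:3]=[O+:8][O-:4].FC(F)(F)C(F)(F)[CH:2]=[CH2:5]>>FC(F)(F)C(F)(F)[C@@H:2]1[O:4][O:8][CH2:3][CH2:5]1`

The two reactions shown share their class: either one, taken from left to right as drawn, is a 1,3-dipolar cycloaddition of a carbonyl oxide to an alkene.

The tert-butoxycarbonyl member and the pentafluoroethyl member have the same carbonyl oxide on the left-hand side, with C3 as its methylene end, O8 as its middle atom and O4 as its terminal oxygen; O8 carries a positive formal charge and O4 a negative one. Its partner in each case is an alkene with an unsubstituted end, C5, and a substituted carbon, C2. The right-hand side of each reaction is one neutral molecule, a five-membered ring of the atoms C2, O4, O8, C3 and C5. Two bonds are new there: C3-C5 forms between the methylene end and the unsubstituted alkene carbon, and O4-C2 forms between the terminal oxygen and the substituted alkene carbon. C3-O8 drops to a single bond, C5-C2 drops to a single bond, and the two formal charges are gone. In the tert-butoxycarbonyl member the group on C2 is joined through its carbonyl carbon; in the pentafluoroethyl member it is joined through a carbon bearing two fluorines. On each side this group sits directly on C2, an atom whose bonds change: on an alkene carbon at left, and on the ring carbon bonded to O4 at right.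

In the solvent model no structure is relaxed again: reactants and products stand as optimised in the gas phase; both reaction energies are defined alike: the difference between the separate, relaxed molecules of the two sides, with the left-hand side subtracted; the four reaction energies are electronic energies, computed at B3LYP-D3(BJ)/def2-SVP; two reaction energies within 1.0 kcal/mol of each other are too close to call; otherwise the more negative one is named as the lower. In the gas phase the tert-butoxycarbonyl member shows a reaction energy of -65.4 kcal/mol, the pentafluoroethyl member one of -68.6 kcal/mol: the pentafluoroethyl member is lower in reaction energy by 3.2 kcal/mol. For the reaction energy in a conductor-like polarizable continuum model of acetonitrile the calculation returns -61.0 kcal/mol for the tert-butoxycarbonyl member and -64.3 kcal/mol for the pentafluoroethyl member, so that the pentafluoroethyl member lies 3.3 kcal/mol lower. The difference, the pentafluoroethyl member's reaction energy less the tert-butoxycarbonyl member's, is what a formal exchange would cost or give: the pentafluoroethyl member's reaction forwards together with the tert-butoxycarbonyl member's backwards. As the medium changes, the tert-butoxycarbonyl member's reaction energy shifts by +4.4 kcal/mol, the pentafluoroethyl member's by +4.3 kcal/mol: the difference goes from -3.2 kcal/mol to -3.3 kcal/mol, a change of 0.1 kcal/mol. For 196 pairs from 175 reactions of the class, the median sizes are 4.6 kcal/mol for the shift of a reaction energy and 0.6 kcal/mol for the change of a difference; in eight pairs out of ten the change stays at 1.1 kcal/mol or less; 136 pairs can be ranked in the gas phase, and in the conductor-like model of acetonitrile the ranking is unchanged in 127, reversed in none and lost, as too close, in 9; this pair was itself counted. Given a further pair from this class, the difference in the conductor-like model of acetonitrile can be put equal to the one in the gas phase, a rule that is off by 1.1 kcal/mol or less eight times out of ten; the ranking is kept in 127 of 136 ranked pairs; one reaction energy alone shifts by 4.6 kcal/mol in the median, at least double the 0.6 kcal/mol of a difference; the counts compare one setting with the other and give no verdict on the continuum model. Held against that rule, this pair's difference changes by 0.1 kcal/mol, within the rule's 1.1 kcal/mol; the ranking is the same both times: the pentafluoroethyl member lies lower in the gas phase and in the conductor-like model of acetonitrile.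

How often such an estimate holds was counted on some computed cases of the class; for further cases it may hold less often.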